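What stands on each side of this step, and which bonds between its labelled atoms change?

As drawn, `O=[c:4]1[o:2][c:5](-c2ccc(-c3ccc(F)cc3)o2)[n:6][s:3]1>>O=[C:4]=[O:2].Fc1ccc(-c2ccc([C:5]#[N+:6][S-:3])o2)cc1` has a furan ring on C5 and an exocyclic carbonyl oxygen on C4.

As drawn, from left to right, this step is a loss of carbon dioxide from a 1,3,4-oxathiazol-2-one to a nitrile sulfide.

The reactant is one neutral molecule of three linked rings: a five-membered heterocycle, a furan and a fluorobenzene ring, joined in a row by single bonds. The fluorine stands para to the bond that joins the benzene ring to the furan. The furan is attached through a carbon next to its oxygen, and the other carbon next to that oxygen carries the fluorophenyl group. In the heterocycle, C4 lies between O2 and S3, C5 lies between O2 and N6, and N6 and S3 are neighbours. O2, N6 and S3 bear no substituent. The reactant has no formal charge on any atom.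

Two bonds break: C5-O2 and S3-C4. No bond forms between atoms that are apart in the reactant. The product side holds two separate molecules. One is carbon dioxide, in which C4 holds O2 and the carbonyl oxygen of the reactant. C4-O2 rises to a double bond. The other molecule carries the furan and the fluorophenyl group and ends in the chain C5, N6, S3. Its C5-N6 link is drawn as a triple bond. N6 carries a formal positive charge, and S3, at the end of the chain, carries a formal negative charge.

All energies are electronic energies in the gas phase; the geometries come from B3LYP-D3(BJ)/def2-SVP and stay the same at both levels; a reaction energy is the difference between the separate, relaxed molecules of the two sides.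

From B3LYP-D3(BJ)/def2-SVP to B3LYP-D3(BJ)/def2-TZVP this step's reaction energy goes from 13.3 kcal/mol to 11.1 kcal/mol: a shift of -2.2 kcal/mol.

For this class (261 counted steps), the same change of level shifts the reaction energy by -2.9 kcal/mol in the median, by -3.2 kcal/mol to -2.2 kcal/mol in eight of ten; this step is among those counted and lies at the upper end of that span.

As to a further step of the class, the class's rule gives that step's reaction energy at B3LYP-D3(BJ)/def2-TZVP as the one at B3LYP-D3(BJ)/def2-SVP less 2.9 kcal/mol; 0.7 kcal/mol is the margin, as far as that span reaches from the median; what the margin covers is the shift's spread among the counted steps, not the error of either level.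

This step by the rule: 13.3 kcal/mol less 2.9 kcal/mol comes to 10.4 kcal/mol; at B3LYP-D3(BJ)/def2-TZVP the calculation gives 11.1 kcal/mol; the difference, 0.7 kcal/mol, is inside the margin. This step's reaction energy is better taken from ωB97M-V/def2-TZVP, which on the same geometries gives +21.9 kcal/mol.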